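`Cl[c:3]1o[cH:7][cH:4][cH:6]1.C1COC([CH:1]=[O:8])O1>>Cl[C@:3]12O[C@H:7]([CH:4]=[CH:6]1)[O:8][C@H:1]2C1OCCO1`

`Cl[c:3]1o[cH:7][cH:4][cH:6]1.CC(=O)OC[CH:1]=[O:8]>>CC(=O)OC[C@@H:1]1[C@:3]2(Cl)O[C@@H:7]([CH:4]=[CH:6]2)[O:8]1`

The pair shown is made of two reactions of a single class: each time, from left to right as drawn, a hetero-Diels-Alder reaction of a diene with a heterodienophile.

One thing differs between the two drawings: the group on C1. The 1,3-dioxolan-2-yl member carries a 1,3-dioxolan-2-yl group there, bound through the ring carbon between its two oxygens. The acetoxymethyl member carries an acetoxymethyl group, bound through its methylene carbon. On the left-hand side of each reaction stand two separate molecules: a furan with chlorine on C3, the same in both, and an aldehyde with its C1-O8 double bond. On the right-hand side stands one bridged bicyclic molecule. In both members C3-C1 forms and C7-O8 forms. These two new bonds close a six-membered ring of C3, C1, O8, C7, C4 and C6, and the furan oxygen becomes a one-atom bridge between C3 and C7. C1-O8 drops to a single bond. C3-C6 drops to a single bond. C4-C7 drops to a single bond. C6-C4 rises to a double bond. On both sides the changed group sits directly on C1, an atom whose bonds change. On the right-hand side, C1 is bound to O8 and to C3, the carbon that carries the chlorine.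

The four numbers rest on the structures optimised at B3LYP-D3(BJ)/def2-SVP; reaction energies are ranked with their signs, the more negative being the lower, and not ranked at 1.0 kcal/mol or less apart; the reaction energies compared are electronic ones, for the gas phase; for both members the reaction energy is taken between the separate, relaxed molecules of the two sides, right-hand side less left-hand side.

At B3LYP/def2-SVP the reaction energy of the 1,3-dioxolan-2-yl member is 8.0 kcal/mol and that of the acetoxymethyl member 9.8 kcal/mol: the 1,3-dioxolan-2-yl member is lower in reaction energy by 1.8 kcal/mol.

The 1,3-dioxolan-2-yl member has a reaction energy of -0.2 kcal/mol at B3LYP-D3(BJ)/def2-SVP, the acetoxymethyl member one of 2.4 kcal/mol; the 1,3-dioxolan-2-yl member's reaction energy is the lower of the two, by 2.6 kcal/mol.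

On paper, the acetoxymethyl member's reaction forwards and the 1,3-dioxolan-2-yl member's backwards add up to an exchange, whose energy is the acetoxymethyl member's reaction energy less the 1,3-dioxolan-2-yl member's.

From B3LYP/def2-SVP to B3LYP-D3(BJ)/def2-SVP, -8.2 kcal/mol is the shift of the 1,3-dioxolan-2-yl member's reaction energy and -7.4 kcal/mol that of the acetoxymethyl member's: the difference goes from +1.8 kcal/mol to +2.6 kcal/mol, a change of 0.8 kcal/mol.

In this class, where 1,499 pairs of 1,358 reactions are counted, one reaction energy shifts by 6.8 kcal/mol and a pair's difference by 0.4 kcal/mol (median sizes); in eight pairs out of ten the difference changes by 1.3 kcal/mol at most; a lower member is named at B3LYP/def2-SVP in 1,148 pairs; at B3LYP-D3(BJ)/def2-SVP that member stays lower in 1,013, gives way in 6, and the call is too close in 129; the pairs counted for the class include this pair.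

For one more pair from the class, estimate the difference at B3LYP-D3(BJ)/def2-SVP by the one at B3LYP/def2-SVP; eight times out of ten the two lie within 1.3 kcal/mol; the ranking is kept in 1,013 of 1,148 ranked pairs; single reaction energies are shifted at least twice as much, 6.8 kcal/mol against 0.4 kcal/mol in the median; the counts compare one setting with the other and give no verdict on either level.

Held against that rule, this pair's difference changes by 0.8 kcal/mol, within the rule's 1.3 kcal/mol; and the 1,3-dioxolan-2-yl member keeps the lower reaction energy from B3LYP/def2-SVP to B3LYP-D3(BJ)/def2-SVP.

How often such an estimate holds was counted on some computed cases of the class; for further cases it may hold less often.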